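`C[C:3]1=[C:2](Oc2ccccc2)[CH2:8][S:6](=O)(=O)[CH2:7]1>>C[C:3]([C:2](Oc1ccccc1)=[CH2:8])=[CH2:7].O=[S:6]=O`

`C[C:3]1=[C:2](F)[CH2:8][S:6](=O)(=O)[CH2:7]1>>C[C:3]([C:2](F)=[CH2:8])=[CH2:7].O=[S:6]=O`

The pair shown is made of two reactions of a single class: from left to right as drawn, a cheletropic loss of sulfur dioxide from a 3-sulfolene to a diene each time.

Both reactions have the same skeleton on the left-hand side: one molecule with a five-membered ring of C2, C3, C7, S6 and C8, a double bond between C2 and C3, a methyl group on C3 and two oxygen atoms on S6. The right-hand side holds two molecules in each case, an open-chain diene and sulfur dioxide, which consists of S6 and its two oxygen atoms. The same bonds change in both reactions. C8-S6 and C7-S6 are gone, so the ring is open and S6 is bonded to neither carbon. C8-C2 rises to a double bond and C3-C7 rises to a double bond, which makes C8 and C7 the two methylene ends of the diene. C2-C3 drops to a single bond and joins the two double bonds.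

The one group that is changed sits on C2: the phenoxy member carries a phenoxy group there, bonded through its oxygen, and the fluoro member carries a fluorine atom. On the left-hand side, the group stands on an atom of the ring double bond, next to C8 and two bonds from S6. On the right-hand side, it stands on the same C2, an atom of the double bond to C8 and one end of the single bond to C3.

Lower means more negative or less positive, and a lower member is named only where the two differ by more than 1.0 kcal/mol; a reaction energy is, for both members, the difference between the separate, relaxed molecules of the two sides, left-hand side subtracted from right-hand side; neither the kind of energy nor the level changes: each number is an electronic reaction energy at B3LYP-D3(BJ)/def2-SVP; the structures of reactants and products were optimised once, in the gas phase, and both media use them.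

The phenoxy member's reaction energy in the gas phase amounts to 10.0 kcal/mol, the fluoro member's to 5.1 kcal/mol, so that the fluoro member lies 4.9 kcal/mol lower.

In a conductor-like polarizable continuum model of toluene the reaction energy of the phenoxy member is 11.5 kcal/mol and that of the fluoro member 6.8 kcal/mol: a difference of 4.7 kcal/mol, and the fluoro member lies lower.

The difference, the fluoro member's reaction energy less the phenoxy member's, is what a formal exchange would cost or give: the fluoro member's reaction forwards together with the phenoxy member's backwards.

Putting the conductor-like model of toluene in place of the gas phase shifts the phenoxy member's reaction energy by +1.5 kcal/mol and the fluoro member's by +1.7 kcal/mol; that takes the difference from -4.9 kcal/mol to -4.7 kcal/mol: a change of 0.2 kcal/mol.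

For 365 pairs from 285 reactions of the class, signs aside, the median is 1.7 kcal/mol for a reaction energy's shift and 0.2 kcal/mol for a difference's change, and 0.5 kcal/mol bounds the change in eight pairs out of ten; ranking is possible in the gas phase for 269 pairs: in the conductor-like model of toluene the ranking comes out the same in 262, opposite in none, too close to call in 7; this pair was itself counted.

For a pair of the class that was not counted, the difference in the conductor-like model of toluene can be put equal to the one in the gas phase, a rule that is off by 0.5 kcal/mol or less eight times out of ten; of the 269 ranked pairs the ranking survives in 262; one reaction energy alone shifts by 1.7 kcal/mol in the median, at least double the 0.2 kcal/mol of a difference; what is measured is the change of medium, not the error of the continuum model.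

The rule, applied to this pair, misses by 0.2 kcal/mol, within the 0.5 kcal/mol allowed; the ranking is the same both times: the fluoro member lies lower in the gas phase and in the conductor-like model of toluene.

How often such an estimate holds was counted on some computed cases of the class; for further cases it may hold less often.

On the same geometries the more reliable ωB97M-V/def2-TZVP gives gas-phase reaction energies of +18.2 kcal/mol for the phenoxy member and +15.1 kcal/mol for the fluoro member.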